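`[CH:4]#[N+:7][O-:9].COC(=O)[C:8]1=[CH:1]CCCC1=O`

Both members start from the same three-atom unit, `[CH:4]#[N+:7][O-:9]`, and from a ketone with a ring of six atoms, whose ring double bond joins C8 and C1. C8 stands next to the ring carbonyl carbon and carries the group that varies: methoxycarbonyl in `COC(=O)[C:8]1=[CH:1]CCCC1=O`, methyl in `C[C:8]1=[CH:1]CCCC1=O`. C1 bears one hydrogen. Two bonds form in the addition: C4-C8 forms at the carbon that bears the group, and O9-C1 forms at the other end of the double bond. The varied group sits directly on an atom that gains a bond. In the product, C8 has four carbon neighbours, and a new ring of five atoms, made of C4, N7, O9, C1 and C8, is fused to the ring of six atoms.

The forecaster reasoned that the filled orbital of the nitrile oxide would interact with the empty orbital of the alkene. An ester group on C8 should lower that empty orbital further and should ease the reaction. A methyl group should do the opposite and should raise that orbital by pushing electron density into the alkene. The forecaster judged the electronic effect to be decisive. The forecaster expected the methoxycarbonyl member to have the lower barrier and guessed a size for the gap.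

Energies are given in electronic energy at ωB97M-V/def2-TZVP//B3LYP-D3(BJ)/def2-SVP in the gas phase, unless something else is named, and a barrier is counted from the separated molecules. On the direction of the effect, the blind forecast that the methoxycarbonyl member would have the lower barrier holds: the barrier in electronic energy above the separated molecules at ωB97M-V/def2-TZVP//B3LYP-D3(BJ)/def2-SVP in the gas phase for the methyl member, 13.4 kcal/mol, is higher than that for the methoxycarbonyl member, 10.8 kcal/mol. Between the two members, the barrier in electronic energy above the separated molecules at ωB97M-V/def2-TZVP//B3LYP-D3(BJ)/def2-SVP in the gas phase of the methoxycarbonyl member lies 2.6 kcal/mol below that of the methyl member. The blind forecast of 2.5 kcal/mol for the gap by which the methoxycarbonyl member would lie below the other, both barriers taken in electronic energy above the separated molecules at ωB97M-V/def2-TZVP//B3LYP-D3(BJ)/def2-SVP in the gas phase, came out 0.1 kcal/mol too small, which counts as a hit. At the level used for the geometries, the barrier in electronic energy above the separated molecules at B3LYP-D3(BJ)/def2-SVP in the gas phase for the methyl member, 9.5 kcal/mol, is higher than that for the methoxycarbonyl member, 6.7 kcal/mol.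

The transition states come next, with the reacting atoms in a ring of five atoms in each member. Bond orders are Wiberg bond orders in the IAO basis, at B3LYP-D3(BJ)/def2-SVP. The change sits on C8. The bond to ask about next is C4-C8, and its partner O9-C1 belongs beside it. The methoxycarbonyl member shows lengths of 2.22 Å for C4-C8 and 2.22 Å for O9-C1 at the transition state of the methoxycarbonyl member, and the methyl member shows lengths of 2.19 Å for C4-C8 and 2.29 Å for O9-C1 at the transition state of the methyl member. Across the pair, the two members are about the same in the C4-C8 distance, the share of its change in bond order that C4-C8 has made and the share of its change in bond order that O9-C1 has made, all at the transition state. The transition state is early in both members. At the transition state of the methoxycarbonyl member, O9-C1 and C4-C8 are about equally far along. At C1, the other end of the double bond, O9-C1 at the transition state of the methoxycarbonyl member, 2.22 Å, is shorter than that bond at the transition state of the methyl member, 2.29 Å. The step ends in the fused product, and the reaction energy in electronic energy between the separate, relaxed molecules of the two sides at ωB97M-V/def2-TZVP//B3LYP-D3(BJ)/def2-SVP in the gas phase for the methoxycarbonyl member, -46.6 kcal/mol, is lower than that for the methyl member, -43.8 kcal/mol.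

And the O9-C1 distance at the transition state, does it go along with the barrier?

In this pair the lower barrier in electronic energy above the separated molecules at ωB97M-V/def2-TZVP//B3LYP-D3(BJ)/def2-SVP in the gas phase goes with the shorter O9-C1 distance at the transition state.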